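At the reactant end of the path, before any bond has started to change, there is a single bicyclic molecule, `C[C@@]1(S(C)(=O)=O)C[C@H]2N=C[C@@H]1N=N2`, and the reaction as drawn is `C[C@@]1(S(C)(=O)=O)C[C@@H:4]2[N:7]=[N:2][C@H:1]1[CH:8]=[N:3]2>>C[C@@]1(S(C)(=O)=O)C[CH:4]=[N:3][CH:8]=[CH:1]1.[N:2]#[N:7]`. As drawn, from left to right, this step is a retro-Diels-Alder loss of dinitrogen from the bicyclic adduct of an azine and an alkene.

Three bridges of two atoms each run between the two bridgehead carbons of the reactant, so the skeleton contains three six-membered rings. One bridge is an azo unit, two nitrogens joined by a double bond. The second is an imine unit, a carbon and a nitrogen joined by a double bond. The third is saturated and consists of a methylene carbon and a quaternary carbon. By label, the bridgeheads are C1 and C4, the azo nitrogens are N2 and N7, and the imine atoms are C8 and N3. N2 is attached to C1, and N7 is attached to C4. C8 is attached to C1, and N3 is attached to C4. C1, C4 and C8 each bear one hydrogen, and no other substituent stands on a labelled atom. The quaternary carbon is bonded to C1 and bears a methyl group and a methylsulfonyl group, so both groups stand next to C1. The methylene carbon is bonded to C4.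

Two bonds break in this step: C1-N2 and N7-C4. No bond forms between atoms that were previously unconnected. N2-N7 rises to a triple bond, and the two nitrogens leave as dinitrogen, `[N:2]#[N:7]`. C1-C8 rises to a double bond. C4-N3 rises to a double bond. N3-C8 drops to a single bond. The organic product, `C[C@]1(S(C)(=O)=O)[CH:1]=[CH:8][N:3]=[CH:4]C1`, has one six-membered ring of five carbons and one nitrogen. Its ring atoms run from the quaternary carbon through the methylene carbon to C4, then N3, C8 and C1, and back to the quaternary carbon. The methyl and methylsulfonyl groups stay on the quaternary carbon, which stands next to C1 in the product as well. How far have C1-N2 and N7-C4 come at the saddle point?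

How far a bond has come means the share that it has made of its change in Wiberg bond order between the path's two ends; energies are electronic, at B3LYP-D3(BJ)/def2-SVP, in the gas phase, counted from the minimum at the reactant end of the path. 7.7 kcal/mol up to the saddle point, -36.9 kcal/mol from end to end of the path. At the saddle point C1-N2 measures 1.88 Å (bond order 0.55) and N7-C4 measures 1.77 Å (bond order 0.60). There the two breaking bonds have come 39% of their way on the mean; in its class, 376 steps computed alike, the median is 39% and eight of ten lie between 36% and 42%: this step lies inside that span. Up to a reaction energy of -35.3 kcal/mol, their median, these steps make up the more downhill half, with saddle points at a median of 38%; the other half at 39%: within a point of each other: in this class the two halves do not part; this step is of the more downhill half. Beside two other classes computed alike, from the most downhill on, each with its median reaction energy and the median of how far the bonds have come at its saddle points: this step's class, 376 steps: -35.3 kcal/mol, 39%; a hetero-Diels-Alder reaction of a diene with a heterodienophile, 617 steps: -15.4 kcal/mol, 43%; a [1,5]-sigmatropic hydrogen shift, 648 steps: -1.4 kcal/mol, 49%. On a next step of this step's class allow for 3 points to either side of the class's median: eight of ten or more of its steps lie within that.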